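Let's put this step on the board and read it together: `CC(C)(C)c1c(c(cc(/C=C2/S(=O)(=O)[N:7](CC2)[CH2:5])c1)C(C)(C)C)O.[CH:9](C#N)=[CH2:1]>>Oc1c(cc(/C=C2/S([N:7]([CH2:5][CH2:1][CH:9]C#N)CC2)(=O)=O)cc1C(C)(C)C)C(C)(C)C`.

What would you notice at a glance? The forecaster thought that the radical at C5 would attack C1, the unsubstituted end of the acrylonitrile, and that the unpaired electron would come to rest on C9 beside the cyano group. Check the labels with me: C5 hangs on N7, and C1 and C9 are the two alkene carbons, with the cyano group on C9.

The change drawn is an attack of a carbon radical on an alkene bearing an acceptor group.

How reactive should that radical be? The forecaster reasoned that C5 would be a primary radical with little around it. It expected the lone pair on N7 to donate into the singly occupied orbital of C5. It expected the sulfonyl group to draw much of that lone pair away, so the radical should remain reactive and the polar help should be moderate. The cyano group should lower the barrier, through polar effects and through the stabilised product radical. The distant phenol ring and the exocyclic alkene should play little direct part. Weak contacts with them might hold the acrylonitrile in place among the reactants, and losing those contacts would raise the barrier slightly. And the transition state? The forecaster reasoned that a step this early and exothermic should give a reactant-like transition state, with the forming C5-C1 bond long.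

Now you can turn to the calculation.

Coordinates and energies were produced by OrbMol v2, a neural network potential.

The measure is gas-phase electronic energy, from the partners' complex.

How high is the climb, then? The computation yields a 5.1 kcal/mol barrier, and the blind guess of 7.0 kcal/mol for the barrier ended up 1.9 kcal/mol too high. Only one starting arrangement and conformer of the partners was followed.

For the step as a whole, next comes a reaction energy of -23.2 kcal/mol from the first minimum to the last.

Now look at the geometry, bond by bond. In the drawing, C5-C1 forms and C1-C9 becomes a single bond.

What does the acrylonitrile side show? You can read C1-C9 at 1.33 Å at the path's reactant end, C1-C9 at 1.36 Å in the transition state and C1-C9 at 1.49 Å in the path's last minimum.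

And the side of the substrate? Here you have N7-C5 at 1.38 Å at the reactant end of the path, N7-C5 at 1.37 Å at the transition state and N7-C5 at 1.46 Å at the path's product end.

What of the new bond itself? The computed structures give C5-C1 of length 1.53 Å in the path's last minimum.

Set beside that stands C5-C1 at 2.30 Å in the transition state, and the guess of 2.30 Å for C5-C1 was right to the printed digit. The potential was trained to match ωB97M-V in def2-TZVPD.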